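A: Start with what sits on the reacting atoms in `N#Cc1ccc([C@@H:7]2[CH2:8][C@H:10]3[CH:6]=[CH:1][C@@H:4]2[CH:9]=[CH:5]3)cc1>>N#Cc1ccc([CH:7]=[CH2:8])cc1.[cH:10]1[cH:6][cH:1][cH:4][cH:9][cH:5]1`. C7 carries the para-cyanophenyl group and one hydrogen, and C8 next to it is a methylene. C4 and C10 are the two bridgeheads. C4 is joined to C1 and C9, C10 is joined to C6 and C5, and all four of these are alkene carbons.

B: What has to break?

A: C4-C7 and C10-C8 break. The ring of C1, C4, C9, C5, C10 and C6 leaves as `c1ccccc1`, and the other fragment is `[CH2:8]=[CH:7]c1ccc(C#N)cc1`. C7-C8 rises to a double bond. The step drawn here, read from left to right, is a retro-Diels-Alder loss of an alkene from a bicyclooctadiene to an arene.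

B: What would one expect from the structures alone?

A: The forecaster reasoned that a cage going over to a benzene ring and a conjugated styrene would release much energy, and that the transition state should therefore lie around the middle of the path.

B: And the two bonds?

A: The forecaster expected C4-C7 to lengthen first, because radical character at C7 would spread into the aryl ring. Radical character on the primary carbon C8 would cost more, so C10-C8 should lag and break on the descent.

B: Could an intermediate appear on the way?

A: The forecaster reasoned that the forming benzene ring would pull the second bond apart smoothly, so the path should run in one stage through one transition state.

B: How costly would the climb be?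

A: Two strong carbon-carbon single bonds would have to break before the ring gains anything, and the aryl group on C7 should lower that cost.

B: Now the calculation. What are the terms?

A: Unless the sentence names something else, read every energy as electronic energy at B3LYP-D3(BJ)/def2-SVP in the gas phase and every barrier as measured from the minimum at the reactant end of the path. The bond orders are of Wiberg's kind, in the IAO basis.

B: How do C10-C8 and C4-C7 stand on the climb?

A: 25% into the stretch of the path in which the bonds change, the electronic energy at B3LYP-D3(BJ)/def2-SVP in the gas phase stands at 17.0 kcal/mol above the minimum at the reactant end of the path; C10-C8 is 1.69 Å long (bond order 0.84), C4-C7 is 2.08 Å long (0.61).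

B: Where does the transition state lie?

A: The transition state comes at 46% of the stretch of the path in which the bonds change. On its place in terms of the bonds, the blind forecast that the transition state would be central holds: early or late is judged here by the bond orders: on average the two breaking bonds have come 50% of their way at the transition state (early under 40%, late over 60%), which makes it central; the place on the way, in per cent of the stretch, is a second measure.

B: How high is it?

A: The climb comes to a barrier of 31.3 kcal/mol at ωB97M-V/def2-TZVP//B3LYP-D3(BJ)/def2-SVP in the gas phase, in electronic energy, above the minimum at the reactant end of the path. Next to it stands a barrier of 22.6 kcal/mol at B3LYP-D3(BJ)/def2-SVP in the gas phase, in electronic energy, above the minimum at the reactant end of the path. The blind forecast of 35.0 kcal/mol for the barrier in electronic energy above the minimum at the reactant end of the path at B3LYP-D3(BJ)/def2-SVP in the gas phase was 12.4 kcal/mol too high.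

B: Do C4-C7 and C10-C8 change together or one after the other?

A: The blind forecast that C4-C7 would change before C10-C8 along the path has the numbers leaning its way: they put C4-C7 ahead, though not by enough on every measure for a firm call. At the transition state, C10-C8 is less advanced than C4-C7. C4-C7 is half changed at 38% of the stretch of the path in which the bonds change, and C10-C8 is half changed at 53% of that stretch.

B: How many stages does the path have?

A: The blind forecast that the path would run in one stage holds: the path runs in one stage.

B: Beyond the transition state, where do C10-C8 and C4-C7 stand?

A: 74% into the stretch of the path in which the bonds change, the electronic energy at B3LYP-D3(BJ)/def2-SVP in the gas phase stands at 12.4 kcal/mol above the minimum at the reactant end of the path; C10-C8 is 2.25 Å long (bond order 0.20), C4-C7 is 2.52 Å long (0.12). The point at 74% of that stretch is not the path's end: its energy stands 26.3 kcal/mol above the minimum at the product end of the path. The calculation gives a reaction energy of -13.9 kcal/mol at B3LYP-D3(BJ)/def2-SVP in the gas phase, in electronic energy, between the minima at the two ends of the path. B3LYP-D3(BJ)/def2-SVP puts this step's reaction energy too low: on the same geometries ωB97M-V/def2-TZVP gives -6.9 kcal/mol.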